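`C[C:4](c1ccccc1)=[N+:7]=[N-:5].FC[C:3]#[CH:6]`

The bonds of this step change in a ring of five atoms, C4, N7, N5, C3 and C6, and the reaction as drawn is `C[C:4](c1ccccc1)=[N+:7]=[N-:5].FC[C:3]#[CH:6]>>C[C@@:4]1(c2ccccc2)[N:7]=[N:5][C:3](CF)=[CH:6]1`. The step drawn here, read from left to right, is a 1,3-dipolar cycloaddition of a diazo compound to an alkyne. On the left, C4 carries a methyl group and a phenyl group and is doubly bonded to N7, and N7 is doubly bonded to the terminal N5; N7 bears a formal plus charge and N5 a formal minus charge. The alkyne has a triple bond between C3 and C6: C3 carries the fluoromethyl group, and C6 carries a hydrogen. Two bonds must form to close the ring, and the drawing fixes how the atoms pair: C4 with C6, and N5 with C3. C4-C6 forms at the carbon end of the diazo unit, and N5-C3 forms at its nitrogen end. The ring on the right holds C4, N7, N5, C3 and C6 in that sequence, with C6 bonded back to C4. C4-N7 drops to a single bond in the drawn product. C6-C3, triple on the left, is drawn double on the right, and C3 stays attached to the fluoromethyl group. C4 ends up with four single bonds, to the methyl group, the phenyl group, N7 and C6, and both formal charges are gone from the drawing. By bond order is meant the Wiberg bond order in the IAO basis. For the energies that come next, unless the sentence names something else, read every energy as electronic energy at B3LYP-D3(BJ)/def2-SVP in the gas phase and every barrier as measured from the complex of the two partners.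

Where on the path does the transition state lie? The transition state lies at 31% of the stretch of the path in which the bonds change. The pairs of atoms to look at there are C4 with C6 and N5 with C3. The point at 31% of the stretch of the path in which the bonds change has an electronic energy at B3LYP-D3(BJ)/def2-SVP in the gas phase of 14.6 kcal/mol above the complex of the two partners, with 2.20 Å for C4-C6 (bond order 0.31), 2.33 Å for N5-C3 (0.24). How high is the barrier of this step? The calculation assigns the step a barrier that comes to 14.6 kcal/mol above the complex of the two partners, in electronic energy at B3LYP-D3(BJ)/def2-SVP in the gas phase. Beside it stands a barrier that comes to 16.1 kcal/mol above the complex of the two partners, in electronic energy at ωB97M-V/def2-TZVP//B3LYP-D3(BJ)/def2-SVP in the gas phase. How far have the two forming bonds come at the transition state? The two forming bonds have made 26% of their change in bond order at the transition state, on average: by that measure (under 40% early, over 60% late) it is early; where it lies on the way, in per cent of the stretch, is another measure. The path has a single stage.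

Beyond the barrier, the atoms to look at are again C4 with C6 and N5 with C3. The point at 96% of the stretch of the path in which the bonds change has an electronic energy at B3LYP-D3(BJ)/def2-SVP in the gas phase of 31.2 kcal/mol below the complex of the two partners, with 1.56 Å for C4-C6 (bond order 0.96), 1.58 Å for N5-C3 (0.95). The path goes on beyond the point at 96% of that stretch: the energy there is still 13.6 kcal/mol above the minimum at the product end of the path. The step as a whole has a reaction energy of -44.8 kcal/mol between the minima at the two ends of the path, in electronic energy at B3LYP-D3(BJ)/def2-SVP in the gas phase.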